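`C[S@:8](=[O:4])[CH2:1][CH2:2]C(=O)c1ccccc1`

The question: what does this step do to its named atoms, and where does its barrier stand? On the reacting atoms the drawing shows a methyl group and O4 on the sulfur S8, S8 on the methylene carbon C1, and a benzoyl group on the neighbouring methylene carbon C2, whose two hydrogens include H2. The reaction as drawn is `C[S@:8](=[O:4])[CH2:1][CH2:2]C(=O)c1ccccc1>>C[S:8][OH:4].O=C(c1ccccc1)[CH:2]=[CH2:1]`. As drawn, from left to right, this step is a sulfoxide syn elimination. The reactant is a single open chain, with C1 and C2 as the two links between S8 and the carbonyl carbon of the ketone. Two molecules stand on the right. In one, S8 holds the methyl group and O4, and O4 holds the former H2. The other is a phenyl ketone whose carbonyl carbon bears a vinyl group made of C2 and C1. H2 passes from C2 to O4: H2-C2 breaks and H2-O4 forms. C1-S8 breaks, and C2-C1 rises to a double bond. The sulfur-oxygen link, drawn double on the left, is drawn single on the right. C2 ends with one hydrogen and the benzoyl group, and C1 is the terminal carbon of the new alkene. A barrier is counted from the reactant at its lowest located minimum; every barrier here is an electronic energy at B3LYP-D3(BJ)/def2-SVP; a solvent model enters by single points alone, on the geometries optimised in the gas phase. For this step the calculation gives a barrier of 15.5 kcal/mol in the gas phase and of 16.7 kcal/mol in a conductor-like polarizable continuum model of toluene: a change of +1.2 kcal/mol. Among the steps counted for the class, 106 in all, a median shift of +1.1 kcal/mol is found, and a span of +0.4 kcal/mol to +1.6 kcal/mol for eight of ten; this step, itself counted, lies within that span. When a further step of the class is taken up, the class's rule gives that step's barrier in the conductor-like model of toluene as the one in the gas phase plus 1.1 kcal/mol; the margin on that is 0.7 kcal/mol, the farthest that the span runs from its median; what the margin covers is the shift's spread among the counted steps, not a model's error; at 0.7 kcal/mol the margin is over half of the median's 1.1 kcal/mol: the rule says which way the barrier shifts rather than how far. Worked through for this step, 15.5 kcal/mol plus 1.1 kcal/mol equals 16.6 kcal/mol, beside 16.7 kcal/mol computed in the conductor-like model of toluene, so that 0.1 kcal/mol lies between the two, inside the margin; without the 1.1 kcal/mol of the rule the gap is 1.2 kcal/mol. The def2-SVP basis is too small for the bonds of oxidised sulfur. This step's gas-phase barrier is better taken from ωB97M-V/def2-TZVP, which on the same geometries gives 24.7 kcal/mol.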